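Take the reactant end of the path and trust only what is drawn: `N#Cc1ccc([C:4]2([N+:7](=[O:5])[O-:3])CC[CH2:2]2)cc1>>N#Cc1ccc([C:4]2=[CH:2]CC2)cc1.[N:7](=[O:5])[OH:3]`. On the left, a four-membered carbon ring holds C4, C2 and two methylene groups. C4 bears two substituents: the nitro group, joined through N7, and a benzene ring with a cyano group at the opposite position. N7 carries the formal positive charge, O3 the formal negative charge, and O5 is doubly bonded to N7. C2 is a ring neighbour of C4, and H2 is one of its two hydrogens.

As drawn, from left to right, this step is a five-centre loss of nitrous acid from a nitroalkane.

The drawing demands three changes of connection: H2-O3 forms, H2-C2 breaks, C4-N7 breaks. On the right, C2-C4 rises to a double bond inside the four-membered ring, and N7, O3, O5 and H2 leave as a separate molecule. A drawing gives no heights and no sequence. Those have to come from the calculation, on stated terms. The level is B3LYP-D3(BJ)/def2-SVP in the gas phase, the energies are given in electronic energy and a barrier is counted from the minimum at the reactant end of the path, unless something else is named. Bond orders are Wiberg bond orders in the IAO basis and charges are IAO charges.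

What do H2-O3, H2-C2 and C4-N7 measure on the reactant side of the climb? In the calculation, 3% into the stretch of the path in which the bonds change, the electronic energy at B3LYP-D3(BJ)/def2-SVP in the gas phase stands at 8.4 kcal/mol above the minimum at the reactant end of the path; H2-O3 is 2.20 Å long (bond order 0.01), H2-C2 is 1.10 Å long (0.93), C4-N7 is 1.75 Å long (0.69).

C4 and C2 are the two carbons that lose a partner here. Do their two breaking bonds move as one, or in turn? Along the path C4-N7 changes before H2-C2. And does H2-O3 keep pace with C4-N7? Along the path C4-N7 changes before H2-O3. What of the two bonds at H2, one made and one lost? Along the path H2-C2 and H2-O3 change together. How far along the stretch has each bond come to the middle of its change, starting with C4-N7? C4-N7 has made half of its change by 48% of the stretch of the path in which the bonds change. And the pair at H2? H2-C2 has made half of its change by 80% of that stretch, and H2-O3 has made half of its change by 81% of that stretch.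

The path runs in one stage. Where, then, does the transition state lie? The transition state comes at 81% of the stretch of the path in which the bonds change. How is early or late to be judged? Early or late is judged here by the bond orders: on average the three forming and breaking bonds have come 61% of their way at the transition state (early under 40%, late over 60%), which makes it late; the place on the way, in per cent of the stretch, is a second measure. At that saddle, how does C4-N7 stand against the two bonds at H2? C4-N7 is further along than H2-O3 at the transition state, and at the transition state, H2-C2 is less advanced than C4-N7. How high is the saddle? The calculation gives a 42.5 kcal/mol barrier at B3LYP-D3(BJ)/def2-SVP in the gas phase, in electronic energy, above the minimum at the reactant end of the path. Beside that figure stands a 47.1 kcal/mol barrier at ωB97M-V/def2-TZVP//B3LYP-D3(BJ)/def2-SVP in the gas phase, in electronic energy, above the minimum at the reactant end of the path.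

One more look at H2: which partner holds it past the saddle? 99% into the stretch of the path in which the bonds change, the electronic energy at B3LYP-D3(BJ)/def2-SVP in the gas phase stands at 29.7 kcal/mol above the minimum at the reactant end of the path; H2-O3 is 0.99 Å long (bond order 0.75), H2-C2 is 1.79 Å long (0.08), C4-N7 is 2.44 Å long (0.03). From the point at 99% of that stretch the energy has 12.0 kcal/mol yet to fall to the minimum at the product end of the path. The step comes with a reaction energy of 17.7 kcal/mol at B3LYP-D3(BJ)/def2-SVP in the gas phase, in electronic energy, between the minima at the two ends of the path.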